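What happens to the atoms in the step `C[C:2](C)=[S+:4][O-:7].COC(=O)[C:8]#[C:6]C(F)(F)F>>COC(=O)[C:8]1=[C:6](C(F)(F)F)[C:2](C)(C)[S:4][O:7]1`, and how high is its barrier?

The bonds change in a ring of five atoms at the transition state: C2, S4, O7, C8 and C6. Three of these atoms come from `C[C:2](C)=[S+:4][O-:7]` and two from `COC(=O)[C:8]#[C:6]C(F)(F)F`. In `C[C:2](C)=[S+:4][O-:7]` C2 carries two methyl groups and stands in a double bond to S4; S4 bears a formal positive charge and is singly bonded to O7, which bears a formal negative charge. This chain of three atoms has C2 at one end and O7 at the other. In `COC(=O)[C:8]#[C:6]C(F)(F)F` a triple bond joins C8 and C6; C8 carries the ester group and C6 carries the trifluoromethyl group.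

The two ends of the chain meet the two ends of the triple bond, and there are two ways to pair them. The product `COC(=O)[C:8]1=[C:6](C(F)(F)F)[C:2](C)(C)[S:4][O:7]1` settles the pairing: C2 is bonded to C6, and O7 is bonded to C8. So the carbon with the methyl groups joins the carbon with the trifluoromethyl group, and the oxygen joins the carbon with the ester group. Two bonds form in this step, C2-C6 and O7-C8. No bond breaks as drawn. C2-S4 drops to a single bond, and C6-C8 drops to a double bond. S4 and O7 remain bonded to each other in the product, and the formal charges on them are gone.

In `COC(=O)[C:8]1=[C:6](C(F)(F)F)[C:2](C)(C)[S:4][O:7]1` C2 holds four single bonds: to its two methyl groups, to S4 and to C6. C8 holds O7, the ester group and the double bond to C6, and C6 holds C2, the trifluoromethyl group and the same double bond. The ring of the product runs from C2 through S4, O7, C8 and C6 back to C2. Every atom of both reactants stands in the product, and nothing leaves.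

What remains is the barrier of this step. Energies are electronic, at B3LYP-D3(BJ)/def2-SVP; the barrier is counted from the complex of the two partners; each number in a solvent rests on single points at the gas-phase geometries and is set against the gas phase; 0.5 kcal/mol or less counts as about the same. For this transition state the calculation gives a barrier of 19.0 kcal/mol in the gas phase. With the conductor-like model, acetonitrile lowers the barrier by 0.6 kcal/mol; toluene lowers it by 0.3 kcal/mol: the second counts as about the same as in the gas phase. With SMD, acetonitrile lowers the barrier by 0.8 kcal/mol; toluene lowers it by 0.5 kcal/mol: the second counts as about the same as in the gas phase. The conductor-like model and SMD lie within 0.5 kcal/mol of each other in the barrier, for each solvent. By charge is meant the IAO charge. The labelled atoms are C2, S4 and O7 of `C[C:2](C)=[S+:4][O-:7]` and C6 and C8 of `COC(=O)[C:8]#[C:6]C(F)(F)F`, and at them C2-C6 and O7-C8 form, C2-S4 drops to a single bond and C6-C8 drops to a double bond. At the transition state the labelled atoms bear 0.29 e less charge, signs aside, than at the reactant end of the path. Take 100 steps computed alike whose labelled atoms bear over 0.10 e less charge, signs aside, at the transition state: acetonitrile in the conductor-like model lowers the barrier in 31 of them, leaves it about the same in 36 and raises it in 33; this step is among the 31 with the lower barrier; in SMD acetonitrile lowers this step's barrier.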